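`CCC(=O)[C:3]1=[CH:7][N:5](C)[C:8](=[O:9])[C:10]1=[O:4]`

The propanoyl group sits on C3. The methyl group sits on N5. C8 carries O9, and C10 carries O4. C7 carries one hydrogen and stands between C3 and N5. C8 and C10 are neighbours, so two carbonyl carbons lie side by side. The ring has five atoms. I write the step down: `CCC(=O)[C:3]1=[CH:7][N:5](C)[C:8](=[O:9])[C:10]1=[O:4]>>CCC(=O)[C:3](/[CH:7]=[N:5]/C)=[C:10]=[O:4].[C-:8]#[O+:9]`. As drawn, from left to right, this step is a loss of carbon monoxide from a pyrrole-2,3-dione to an imidoylketene.

I read the bonds next. Two bonds break: N5-C8 and C8-C10. C8 leaves with O9 as carbon monoxide. N5-C7 rises to a double bond. C3-C7 drops to a single bond. C10-C3 rises to a double bond. C8-O9 rises to a triple bond.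

From the structures one would expect C8-C10 to lengthen first. The forecaster reasoned that a bond between adjacent carbonyl groups should be weak, because both carbons are electron poor. It expected C8-C10 to be largely broken at the transition state, with N5-C8 still close to intact. The forecaster pictured two stages on the path through the single transition state: ring opening, then cleavage of N5-C8. The nitrogen lone pair would then move back toward C7. The forecaster judged the first event to be the difficult one and the reaction to be uphill, so the transition state should sit late. The forecaster argued that an amide bond and a carbon-carbon bond would be sacrificed for only a conjugated ketene and a small free molecule. Conjugation with the propanoyl group should lower the barrier somewhat.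

Now I follow the path. Here the level is B3LYP-D3(BJ)/def2-SVP in the gas phase, energies are told in electronic energy and a barrier is measured from the minimum at the reactant end of the path, save where something else is named. By bond order is meant the Wiberg bond order in the IAO basis, by charge the IAO charge. I watch the two bonds at C8: at 1% of the stretch of the path in which the bonds change, the electronic energy at B3LYP-D3(BJ)/def2-SVP in the gas phase is 7.1 kcal/mol above the minimum at the reactant end of the path, with N5-C8 at 1.44 Å (bond order 1.03), C8-C10 at 1.68 Å (0.80).

Where does the transition state lie? The transition state lies at 59% of the stretch of the path in which the bonds change. The blind forecast that the transition state would be late holds: judged by how far the bond changes have come at the transition state, 75% on average (under 40% early, over 60% late), the transition state is late; the per cent of the stretch says where it lies on the way, which is another measure.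

How high is the climb? The computed answer is a 38.8 kcal/mol barrier at ωB97M-V/def2-TZVP//B3LYP-D3(BJ)/def2-SVP in the gas phase, in electronic energy, above the minimum at the reactant end of the path. Beside it stands a 40.8 kcal/mol barrier at B3LYP-D3(BJ)/def2-SVP in the gas phase, in electronic energy, above the minimum at the reactant end of the path. The blind forecast of 36.0 kcal/mol for the barrier in electronic energy above the minimum at the reactant end of the path at B3LYP-D3(BJ)/def2-SVP in the gas phase lies 4.8 kcal/mol under the calculated value.

Do N5-C8 and C8-C10 change together or one after the other? The blind forecast that C8-C10 would change before N5-C8 along the path has the halfway points leaning against it: they put N5-C8 ahead, though the early lengthening of C8-C10 points the other way, and the lead is not wide enough on every measure for a firm call. I take each bond on its own. N5-C8 has made half of its change by 35% of the stretch of the path in which the bonds change. C8-C10 has made half of its change by 43% of that stretch. Both points come before the transition state, so N5-C8 is further broken there than the nearly intact bond that the forecaster expected. On the shape of the path, the blind forecast that the path would run in two stages does not hold: along the path the bonds change in one stage.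

I return to N5-C8 and C8-C10: at 76% of the stretch of the path in which the bonds change, the electronic energy at B3LYP-D3(BJ)/def2-SVP in the gas phase is 39.9 kcal/mol above the minimum at the reactant end of the path, with N5-C8 at 2.34 Å (bond order 0.17), C8-C10 at 2.50 Å (0.11). From the point at 76% of that stretch the energy has 6.2 kcal/mol yet to fall to the minimum at the product end of the path. The calculation gives a reaction energy of 33.7 kcal/mol at B3LYP-D3(BJ)/def2-SVP in the gas phase, in electronic energy, between the minima at the two ends of the path. This step's reaction energy is better taken from ωB97M-V/def2-TZVP, which on the same geometries gives +25.2 kcal/mol.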